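Notes on this one, for later use.

The forecaster saw the structures, the bonds that change, the level, the medium and what was asked, and it saw no number of the calculation. Everything it reasoned came from the drawing alone, so I start there too.

The step as drawn: `O=C[C:3]([CH:4]=[CH2:9])=[CH2:8].c1cncc(C[CH:1]=[O:5])c1>>O=C[C:3]1=[CH:4][CH2:9][C@H:1](Cc2cccnc2)[O:5][CH2:8]1`.

As drawn, from left to right, this step is a hetero-Diels-Alder reaction of a diene with a heterodienophile.

Partner A is `[CH2:9]=[CH:4][C:3](=[CH2:8])C=O`, which bears C3, C4, C8 and C9, and partner B is `[O:5]=[CH:1]Cc1cccnc1`, which bears C1 and O5.

Partner A, read along its chain: C3 carries the formyl group, is double-bonded to the methylene end C8 and single-bonded to C4, and C4 is double-bonded to the methylene end C9. Partner B is an aldehyde: C1 is double-bonded to O5 and carries a methylene link to the pyridine ring. Across the arrow, C9-C1 and C8-O5 form, so a ring of six atoms closes: C3, C4, C9, C1, O5 and C8. C9-C4, C3-C8 and C1-O5 each drop to a single bond, and C4-C3 rises to a double bond. In the product the formyl group stays on C3 and the pyridylmethyl group sits on C1.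

Now the forecaster's line of thought. The forecaster reasoned that the formyl group on C3 would make C8 the electrophilic end of partner A. It expected C9 to be a plain vinyl end. It reasoned that O5 would be the nucleophilic end of the aldehyde and C1 the electrophilic end. The forecaster concluded that oxygen would pair with C8 and that the C9-C1 contact would be the weaker one. It expected C8-O5 to be the shorter of the two contacts at the transition state and C9-C1 the longer. For the height of the barrier, the forecaster judged that neither partner was strongly activated and that no catalyst was there to help. It reasoned that bringing two molecules together would add an entropic cost to the free energy. For the look of the transition state, the forecaster reasoned that both new bonds would be only partial there. It inferred that the conjugated system would be only partly reorganized and that the transition state would be central.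

Now the calculation, starting with the two contacts. The optimised saddle point has a C9-C1 distance of 2.11 Å at the transition state. The forecast of 2.40 Å for C9-C1 turned out 0.29 Å too long. On the oxygen side the same structure has a C8-O5 distance of 1.97 Å. The forecast of 2.02 Å for C8-O5 turned out 0.05 Å too long, which counts as a hit. For reference, the product end of the path has a C9-C1 distance of 1.53 Å at the product end of the path and a C8-O5 distance of 1.41 Å.

One convention to keep straight from here on: by bond order is meant the Wiberg bond order in the IAO basis, by charge the IAO charge, at B3LYP-D3(BJ)/def2-SVP. The bond order of C9-C1 at the transition state, 0.43, and that of C8-O5, 0.39, are about the same. Measured against the whole path, C9-C1 stands at 43% of its change in bond order at the transition state, and C8-O5 stands at 40% of its change in bond order. On average the two forming bonds stand at 41% of their change in bond order. The blind forecast that the transition state would be central holds: the transition state is central. The path has a single stage, and along the path C9-C1 and C8-O5 change together.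

Inside partner A the saddle point has a bond order of 1.33 for C4-C3 at the transition state, a bond order of 1.47 for C9-C4 and a bond order of 1.39 for C3-C8. Inside partner B stands a bond order of 1.44 for C1-O5.

Next, the charges on the four atoms that meet, each at both ends of the comparison. The path leads from C9 with a charge of -0.27 e at the reactant end of the path to C9 with a charge of -0.29 e at the transition state. Across the same contact it leads from C1 with a charge of 0.27 e at the reactant end of the path to C1 with a charge of 0.17 e at the transition state. On the oxygen contact it runs from C8 with a charge of -0.23 e at the reactant end of the path to C8 with a charge of -0.10 e at the transition state. The partner atom there runs from O5 with a charge of -0.38 e at the reactant end of the path to O5 with a charge of -0.43 e at the transition state.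

Energies come now. The convention goes down here: energies are given in free energy (harmonic, 1 atm) at B3LYP-D3(BJ)/def2-TZVP//B3LYP-D3(BJ)/def2-SVP in the gas phase and a barrier is counted from the separated molecules, unless something else is named. The path computed for this step runs through the exo saddle point. Getting each partner into its saddle-point shape has a price, and the electronic distortion energy of partner A at B3LYP-D3(BJ)/def2-SVP in the gas phase, 22.9 kcal/mol, is larger than that of partner B, 13.3 kcal/mol. Against that price stands an electronic interaction energy of -21.0 kcal/mol between the two distorted partners at the transition state at B3LYP-D3(BJ)/def2-SVP in the gas phase.

For the step as a whole the calculation gives a -6.9 kcal/mol reaction energy at B3LYP-D3(BJ)/def2-TZVP//B3LYP-D3(BJ)/def2-SVP in the gas phase, in free energy (harmonic, 1 atm), between the separate, relaxed molecules of the two sides.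

That leaves the climb. Counting bare electronic energy, the step has a barrier of 15.1 kcal/mol at B3LYP-D3(BJ)/def2-SVP in the gas phase, in electronic energy, above the separated molecules. Counting free energy, the step has a barrier of 34.4 kcal/mol at B3LYP-D3(BJ)/def2-TZVP//B3LYP-D3(BJ)/def2-SVP in the gas phase, in free energy (harmonic, 1 atm), above the separated molecules. The blind forecast of 32.0 kcal/mol for the barrier in free energy (harmonic, 1 atm) above the separated molecules at B3LYP-D3(BJ)/def2-TZVP//B3LYP-D3(BJ)/def2-SVP in the gas phase turned out 2.4 kcal/mol too low.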